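Look at `CCC/[CH:7]=[CH:2]/[CH2:9][O:5][CH:1]=[CH2:4]>>CCC[C@@H:7]([CH2:4][CH:1]=[O:5])[CH:2]=[CH2:9]` with me, and begin on the left. What sits on the reacting atoms? O5 is an ether oxygen with a carbon on each side. On one side stands C1, which carries one hydrogen and is double-bonded to C4, a methylene end. On the other side stands C9, a methylene group joined to C2. C2 carries one hydrogen and is double-bonded to C7, and that double bond is drawn trans. C7 bears one hydrogen and the propyl chain, the one alkyl group on these six atoms. So you have a vinyl group and an allyl group on one oxygen, with a chain of six atoms running C4, C1, O5, C9, C2, C7.

Now the right side. Where has each atom gone? C1 is an aldehyde carbon, with O5 as its carbonyl oxygen. C4 is a methylene group between that aldehyde carbon and C7. C7 still holds the propyl chain, and with three different carbon groups and a hydrogen it is a stereocentre, drawn with one configuration. C2 and C9 form a vinyl group on C7, with C9 as a methylene end.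

Which bonds change? Go through the two sides atom by atom. C4-C7 forms, and the two ends of the chain are joined. O5-C9 breaks, so the oxygen parts from the allyl carbons. C1-O5 rises to a double bond and C4-C1 drops to a single bond. C9-C2 rises to a double bond and C2-C7 drops to a single bond. What shape do the reacting atoms take at the transition state? They form a ring of six atoms, a chair.

Energies are electronic, at B3LYP-D3(BJ)/def2-SVP; the barrier is counted from the minimum at the reactant end of the path; each number in a solvent rests on single points at the gas-phase geometries and is set against the gas phase; 0.5 kcal/mol or less counts as about the same. The calculation gives this step a barrier of 26.3 kcal/mol in the gas phase. Acetonitrile lowers the barrier by 1.0 kcal/mol in the conductor-like model and lowers it by 0.6 kcal/mol in SMD. Toluene lowers the barrier by 0.5 kcal/mol in the conductor-like model and lowers it by 0.4 kcal/mol in SMD: both count as about the same as in the gas phase. Between the two solvents in the conductor-like model the barrier differs by 0.5 kcal/mol, which counts as about the same. Charges are IAO charges. As drawn, the labelled atoms are C1, C2, C4, O5, C7 and C9, where C4-C7 forms, O5-C9 breaks, C1-O5 and C9-C2 rise to double bonds, and C4-C1 and C2-C7 drop to single bonds. Signs aside, the labelled atoms bear 0.16 e more charge at the transition state than at the reactant end of the path. Take the 2,962 steps computed alike whose labelled atoms bear over 0.10 e more charge, signs aside, at the transition state: in every 100 of them acetonitrile in the conductor-like model lowers the barrier in 71, leaves it about the same in 20 and raises it in 9; this step is among the 71 with the lower barrier; in SMD acetonitrile lowers this step's barrier.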